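Student: If somebody sees only the drawn structures of this addition, how near do they get to the barrier and to the shape of the saddle point?

Let us begin with what the forecaster could see and what stayed hidden. Visible were the two reactants, `[H]/[N:6]=[CH:8]\C` and `C/[CH:5]=[C:1](\C)[NH2:9]`, the single product `[H]/[N:9]=[C:1](\C)[CH:5](C)[CH:8](C)[NH2:6]`, and the list of bonds that change. C5-C8 forms, H9-N6 forms, and N9-H9 breaks. In the drawings C1-C5 drops to a single bond, C1-N9 rises to a double bond, and C8-N6 drops to a single bond. The six reacting atoms C1, C5, C8, N6, H9 and N9 make a ring at the transition state. Hidden was every number of the calculation: all energies, all lengths, all bond orders.

From that material the forecaster reasoned as follows. It reasoned that the lone pair on N9 pushes electron density onto C5, so that C5 should be a good carbon nucleophile. The imine carbon C8 was thought to be only a moderate electrophile, since the forecaster pictured the imine as unactivated. The forecaster argued that N6 would take on amide-like character and N9 iminium-like character with the new carbon-carbon bond. The forecaster expected the hydrogen to have moved very little at the saddle point. H9 should therefore sit close to N9, only slightly stretched, and it should stand off from N6 at a distance beyond a bonding one. For the barrier, the forecaster thought that related cyclic additions of this kind would give low to moderate values. It reasoned that the weaker electrophile should push the value up somewhat within that range. On the look of the transition state, the forecaster judged that the carbon-carbon bond would be partly made while the hydrogen stayed put. Averaged over the three bonds, the forecaster concluded that the saddle point would be early.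

The RGD1 data set gives the saddle point and the energies: electronic energies at B3LYP-D3/TZVP in the gas phase, each side as the set optimised it, each molecule on its own. Ours, on the set's geometries, are the bond orders (Wiberg, IAO basis) and the IAO charges, at B3LYP-D3(BJ)/def2-SVP. The set assigned the saddle point to this reaction with a trained classifier, and it reports no path followed from it at a DFT level.

Take the geometry of the ring before the energies. The carbon-carbon contact comes out as C5-C8 measuring 2.20 Å at the transition state. Now the hydrogen, seen from the nitrogen that receives it: the optimised saddle point has H9-N6 measuring 1.31 Å. On that distance, the forecast of 1.75 Å for H9-N6 was 0.44 Å too long. Seen from the nitrogen that gives it up, the same structure shows N9-H9 measuring 1.27 Å. The forecast of 1.06 Å for N9-H9 was 0.21 Å too short. Set side by side, H9-N6 at the transition state, 1.31 Å, is longer than N9-H9, 1.27 Å.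

The bond orders describe the same picture in another currency. Around the hydrogen the analysis finds an H9-N6 bond order of 0.44 at the transition state and an N9-H9 bond order of 0.47, and between the two carbons a C5-C8 bond order of 0.39. The three bonds that only change their order stand at a C1-C5 bond order of 1.37, a C1-N9 bond order of 1.43 and a C8-N6 bond order of 1.47.

How far has each forming or breaking bond come? Expressed as shares, C5-C8 has made 41% of its change in bond order, H9-N6 has made 49% of its change in bond order, and N9-H9 has made 50% of its change in bond order. As one figure for the ring, the three forming and breaking bonds have made 47% of their change in bond order on average. As for where that places the saddle point, the blind forecast that the transition state would be early does not hold: the saddle point is central.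

That leaves the energies, which answer the other part of your question. Between the two sides the data set has a reaction energy that comes to -19.3 kcal/mol. For the way back it gives a 36.4 kcal/mol reverse barrier above the product. In the forward direction the calculation finds a barrier of 17.1 kcal/mol above the separate reactants. Regarding this height, the blind forecast of 12.0 kcal/mol for the barrier was 5.1 kcal/mol too low.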